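How high is the barrier of this step, and from where should I count it?

Start with what the drawing puts around the reacting atoms in `COC(=O)C[NH2+:6][BH3-:5].CC(C)[CH:3]=[O:9]>>COC(=O)C[NH:6][BH2:5].CC(C)[CH2:3][OH:9]`. N6 carries H6, B5 and a methylene group that leads to the methyl ester. B5 carries H5. In the aldehyde, C3 carries an isopropyl group and is double-bonded to O9. Between the two sides, H6-N6 breaks and H6-O9 forms, while B5-H5 breaks and H5-C3 forms. C3-O9 drops to a single bond.

As drawn, from left to right, this step is a transfer of two hydrogens from an amine borane to a carbonyl group.

One would expect the negatively polarised H5 to go to C3 and the positively polarised H6 to go to O9. The forecaster reasoned that this matched transfer should need no charge-separated intermediate. The forecaster expected the ester group to make H6 easier to give away and H5 a little less hydridic, and it thought that these two effects should partly cancel. The isopropyl group should make the carbonyl somewhat less electrophilic and raise the barrier a little. The forecaster reasoned that the loss of the carbon-oxygen double bond should make the step downhill, and that the boron side should roughly pay for itself.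

What follows is electronic energy at ωB97M-V/def2-TZVP on geometries from B3LYP-D3(BJ)/def2-SVP in the gas phase wherever nothing else is named, with each barrier counted from the separated molecules. The calculation finds a 5.0 kcal/mol barrier in electronic energy above the separated molecules at ωB97M-V/def2-TZVP//B3LYP-D3(BJ)/def2-SVP in the gas phase. The blind forecast of 22.0 kcal/mol for the barrier in electronic energy above the separated molecules at ωB97M-V/def2-TZVP//B3LYP-D3(BJ)/def2-SVP in the gas phase came out 17.0 kcal/mol too high.

That is one kind of energy among several. Next on the ladder stands a 4.4 kcal/mol barrier in electronic energy with zero-point energy above the separated molecules at ωB97M-V/def2-TZVP//B3LYP-D3(BJ)/def2-SVP in the gas phase. The enthalpy of activation is the enthalpy difference between the saddle point and the starting molecules: electronic energy with zero-point energy, thermal motion and the pressure-volume term included. For this kind of energy, the saddle point has a 3.5 kcal/mol barrier in enthalpy above the separated molecules at ωB97M-V/def2-TZVP//B3LYP-D3(BJ)/def2-SVP in the gas phase. The free energy stands at a 17.3 kcal/mol barrier in free energy (harmonic, 1 atm) above the separated molecules at ωB97M-V/def2-TZVP//B3LYP-D3(BJ)/def2-SVP in the gas phase. Treating the low modes after Grimme yields an 18.2 kcal/mol barrier in free energy (low modes after Grimme, 1 atm) above the separated molecules at ωB97M-V/def2-TZVP//B3LYP-D3(BJ)/def2-SVP in the gas phase. A different standard state gives a 15.4 kcal/mol barrier in free energy (harmonic, 1 M) above the separated molecules at ωB97M-V/def2-TZVP//B3LYP-D3(BJ)/def2-SVP in the gas phase. With both choices made, the step has a 16.3 kcal/mol barrier in free energy (low modes after Grimme, 1 M) above the separated molecules at ωB97M-V/def2-TZVP//B3LYP-D3(BJ)/def2-SVP in the gas phase.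

A second question remains: where does the count begin? Counted from the complex of the two partners the barrier in electronic energy at B3LYP-D3(BJ)/def2-SVP in the gas phase is 12.8 kcal/mol higher than counted from the separated molecules. Keep basis-set superposition in mind: with a double-zeta basis, partners that sit close use each other's basis functions, so the complex and the saddle point both come out a few kcal/mol too low relative to the separated molecules. The saddle point has a 15.4 kcal/mol barrier in electronic energy above the complex of the two partners at ωB97M-V/def2-TZVP//B3LYP-D3(BJ)/def2-SVP in the gas phase. The same zero in free energy yields a 15.9 kcal/mol barrier in free energy (harmonic, 1 M) above the complex of the two partners at ωB97M-V/def2-TZVP//B3LYP-D3(BJ)/def2-SVP in the gas phase.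

Now for where the step leads. The path closes with a reaction energy of -18.0 kcal/mol in electronic energy between the minima at the two ends of the path at ωB97M-V/def2-TZVP//B3LYP-D3(BJ)/def2-SVP in the gas phase. The calculation also shows a reaction energy of -18.6 kcal/mol in electronic energy between the minima at the two ends of the path at B3LYP-D3(BJ)/def2-SVP in the gas phase. The two sides have a reaction energy of -20.6 kcal/mol in electronic energy between the separate, relaxed molecules of the two sides at ωB97M-V/def2-TZVP//B3LYP-D3(BJ)/def2-SVP in the gas phase. The blind forecast of -24.0 kcal/mol for the reaction energy in electronic energy between the separate, relaxed molecules of the two sides at ωB97M-V/def2-TZVP//B3LYP-D3(BJ)/def2-SVP in the gas phase came out 3.4 kcal/mol too low.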